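Which bonds have to break in `CC[n:5]1[n:3][c:9](-c2ccc([N+](=O)[O-])cc2)[o:6][c:8]1=O>>CC[N-:5][N+:3]#[C:9]c1ccc([N+](=O)[O-])cc1.O=[C:8]=[O:6]`, and how high is the barrier for that step?

Two bonds have to break, C9-O6 and N5-C8, and both lie in the five-membered ring of the reactant. The step drawn here, read from left to right, is a loss of carbon dioxide from a 1,3,4-oxadiazol-2(3H)-one to a nitrile imine.

Let us take that reactant, `CC[n:5]1[n:3][c:9](-c2ccc([N+](=O)[O-])cc2)[o:6][c:8]1=O`, patiently and from the drawing. Its ring runs from N5 to N3, on to C9 and O6, then to C8 and back to N5. N5 carries an ethyl group, and N3 carries nothing beyond its two ring neighbours. C9 stands between N3, O6 and a benzene ring, and that benzene ring has a nitro group para to C9. C8 stands between N5, O6 and a carbonyl oxygen that has no label. The ring atoms carry formal charges nowhere in this drawing.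

Cutting C9-O6 and N5-C8 opens the ring and splits it into two molecules. One is carbon dioxide, `O=[C:8]=[O:6]`: C8 now holds O6 and the carbonyl oxygen by two double bonds, and C8-O6 rises to a double bond. The other is the nitrile imine `CC[N-:5][N+:3]#[C:9]c1ccc([N+](=O)[O-])cc1`. Its new feature is a chain of three atoms, with C9-N3 drawn as a triple bond, a formal positive charge on N3, and a formal negative charge on N5, which bears the ethyl group as its one substituent.

Barriers from the reactant at its lowest located minimum, in electronic energy, in the gas phase, on geometries optimised at B3LYP-D3(BJ)/def2-SVP. This step's barrier is 55.7 kcal/mol at B3LYP-D3(BJ)/def2-SVP and 62.5 kcal/mol at ωB97M-V/def2-TZVP: it moves by +6.8 kcal/mol. For that change the class's median is +5.7 kcal/mol over 92 steps computed alike; eight of ten lie between +5.0 kcal/mol and +6.7 kcal/mol; this step lies over the upper end of that span. What carries over to a next step computed alike is the barrier at B3LYP-D3(BJ)/def2-SVP plus the class's median, with an allowance of 1.0 kcal/mol, as an estimate of the barrier at ωB97M-V/def2-TZVP: in the class itself that held for eight of ten or more of the steps. This step's own barriers, 55.7 kcal/mol at B3LYP-D3(BJ)/def2-SVP and 62.5 kcal/mol at ωB97M-V/def2-TZVP, differ by 6.8 kcal/mol; once the median is added the distance is 1.1 kcal/mol (the sum: 61.4 kcal/mol): outside the allowance. This step is itself among the 92 steps counted.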